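A: In `O=[C:8]1[CH:7]=[C:1](Cl)[C@@H:9]1c1cccnc1>>O=[C:8]=[CH:7]/[C:1](Cl)=[CH:9]\c1cccnc1`, C8 is the carbonyl carbon of a four-membered ring, C9 bears a hydrogen and the pyridine ring, C1 bears the chlorine and C7 bears a hydrogen.

B: So the chlorine and the pyridine ring sit on neighbouring ring atoms?

A: Yes, C1 and C9 are joined, and C9 is also joined to C8.

B: Which bonds change?

A: C8-C9 breaks. C8-C7 rises to a double bond, C1-C9 rises to a double bond and C7-C1 drops to a single bond. The oxygen stays on C8, the chlorine on C1 and the pyridine ring on C9.

A: The step drawn here, read from left to right, is an electrocyclic ring opening of a cyclobutenone to a vinylketene.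

B: What would one expect from the structures alone?

A: The forecaster reasoned that the forced angles of the small ring would be relieved on opening. It reasoned that the pyridine ring should spread the charge or radical character developing at C9, and that this would lower the barrier.

B: And the end of the path?

A: The forecaster thought that the vinylketene would lie above the cyclic ketone despite that relief. It expected the extended conjugation of the product to keep that gap mild.

B: Which energy do we quote for the barrier, then?

A: What follows is electronic energy at ωB97M-V/def2-TZVP on geometries from B3LYP-D3(BJ)/def2-SVP in the gas phase wherever nothing else is named, with each barrier counted from the reactant at its lowest located minimum. In the calculation, opening the ring of `O=C1C=C(Cl)[C@@H]1c1cccnc1` takes a barrier of 27.2 kcal/mol in electronic energy above the reactant at its lowest located minimum at ωB97M-V/def2-TZVP//B3LYP-D3(BJ)/def2-SVP in the gas phase.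

B: What about the height of the climb?

A: The blind forecast of 27.0 kcal/mol for the barrier in electronic energy above the reactant at its lowest located minimum at ωB97M-V/def2-TZVP//B3LYP-D3(BJ)/def2-SVP in the gas phase was 0.2 kcal/mol too low, which counts as a hit.

B: Keep the structures and change the level: what then?

A: Keeping the structures of the saddle point and of the minima on both sides as B3LYP-D3(BJ)/def2-SVP gave them, the barrier in electronic energy above the reactant at its lowest located minimum in the gas phase is 22.8 kcal/mol at B3LYP-D3(BJ)/def2-SVP, 21.5 kcal/mol at B3LYP-D3(BJ)/def2-TZVP, 27.3 kcal/mol at M06-2X/6-31G(d), 27.9 kcal/mol at ωB97X-D/6-311+G(d,p) and 27.2 kcal/mol at ωB97M-V/def2-TZVP.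

B: Now each against the level that supplied the geometries.

A: Set against B3LYP-D3(BJ)/def2-SVP, B3LYP-D3(BJ)/def2-TZVP//B3LYP-D3(BJ)/def2-SVP lowers the barrier, counted from the reactant at its lowest located minimum, by 1.4 kcal/mol, both in electronic energy in the gas phase. In the same comparison, set against B3LYP-D3(BJ)/def2-SVP, M06-2X/6-31G(d)//B3LYP-D3(BJ)/def2-SVP raises the barrier, counted from the reactant at its lowest located minimum, by 4.5 kcal/mol, both in electronic energy in the gas phase. Likewise, set against B3LYP-D3(BJ)/def2-SVP, ωB97X-D/6-311+G(d,p)//B3LYP-D3(BJ)/def2-SVP raises the barrier, counted from the reactant at its lowest located minimum, by 5.1 kcal/mol, both in electronic energy in the gas phase.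

B: And where does the step lead?

A: The step has a -0.9 kcal/mol reaction energy in electronic energy between the minima at the two ends of the path at ωB97M-V/def2-TZVP//B3LYP-D3(BJ)/def2-SVP in the gas phase.

B: And on the level of the geometries?

A: That level gives a -3.4 kcal/mol reaction energy in electronic energy between the minima at the two ends of the path at B3LYP-D3(BJ)/def2-SVP in the gas phase.

B: And for the separate molecules?

A: That comparison gives a -2.4 kcal/mol reaction energy in electronic energy between the separate, relaxed molecules of the two sides at ωB97M-V/def2-TZVP//B3LYP-D3(BJ)/def2-SVP in the gas phase.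

B: The blind forecast of 4.0 kcal/mol for the reaction energy in electronic energy between the separate, relaxed molecules of the two sides at ωB97M-V/def2-TZVP//B3LYP-D3(BJ)/def2-SVP in the gas phase was 6.4 kcal/mol too high.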